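Let us begin with what you can read straight off the drawing of `C/[CH:1]=[N:9]\[N:2]=[CH:7]/N`. A methyl group sits on C1 and an amino group sits on C7. C1 carries a double bond to N9, C7 carries a double bond to N2, and a single bond joins N9 to N2. So you are looking at an open chain running C1, N9, N2, C7, with a carbon at each end and one group on each of those carbons. Neither nitrogen of the chain carries a group or a hydrogen.

Now set the product beside it: `C/[CH:1]=[N:9]\[N:2]=[CH:7]/N>>C[CH:1]1[N:9]=[N:2][CH:7]1N`. Read the right-hand side with me. C7 is joined to C1, so a ring of four atoms closes, and it holds C1, N9, N2 and C7. The methyl group still sits on C1 and the amino group still sits on C7, so both groups stand directly on the two ends of the new bond. In the ring the two nitrogens stay side by side.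

C7-C1 is the new bond. C1-N9 drops to a single bond. C7-N2 drops to a single bond. N2-N9 rises to a double bond. Those four bonds are the ones to watch.

You need two conventions for the walk along the path. What follows is electronic energy at B3LYP-D3(BJ)/def2-SVP in the gas phase wherever nothing else is named, with each barrier counted from the minimum at the reactant end of the path. Also, the bond orders are of Wiberg's kind, in the IAO basis. The path runs in one stage.

Where does the transition state lie? The transition state comes at 42% of the stretch of the path in which the bonds change. Put your eye on C7-C1 at that point: at 42% of the stretch of the path in which the bonds change the electronic energy at B3LYP-D3(BJ)/def2-SVP in the gas phase is 71.9 kcal/mol above the minimum at the reactant end of the path, with C7-C1 at 2.14 Å (bond order 0.51). How would you class the transition state by the bond changes? Judged by how far the bond changes have come, the transition state is central. And where does C7-C1 reach the middle of its own change? C7-C1 reaches half of its change at 43% of the stretch of the path in which the bonds change.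

How high is the saddle point? The calculation gives a 71.9 kcal/mol barrier in electronic energy above the minimum at the reactant end of the path at B3LYP-D3(BJ)/def2-SVP in the gas phase. Beside it stands a 70.4 kcal/mol barrier in electronic energy above the minimum at the reactant end of the path at ωB97M-V/def2-TZVP//B3LYP-D3(BJ)/def2-SVP in the gas phase.

Stay with C7-C1 and move on along the path: at 93% of the stretch of the path in which the bonds change the electronic energy at B3LYP-D3(BJ)/def2-SVP in the gas phase is 46.2 kcal/mol above the minimum at the reactant end of the path, with C7-C1 at 1.78 Å (bond order 0.90). The point at 93% of that stretch is not the path's end: its energy stands 18.6 kcal/mol above the minimum at the product end of the path. In the calculation, the step has a reaction energy in electronic energy between the minima at the two ends of the path at B3LYP-D3(BJ)/def2-SVP in the gas phase that comes to 27.6 kcal/mol.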